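The forecaster thought at once of a fragmentation in which everything happens in a single pass. The starting material is `C[C:2]([CH3:4])(N)[O:8][CH:6]=[O:9]`, a formate ester whose ester oxygen O8 sits on a carbon, C2, that also carries an amino group and two methyl groups. The labelled reaction is `C[C:2](N)([O:8][CH:6]=[O:9])[CH3:4]>>[O+:9]#[C-:6].C[C:2](N)=[O:8].[CH4:4]`. Reading the drawn structures: C2-C4 breaks, C6-H6 breaks, C6-O8 breaks, and C4-H6 forms. The methyl carbon C4 leaves with the formyl hydrogen as methane, `C`. C6 and O9 leave as carbon monoxide, `[C-]#[O+]`, with C6-O9 rising from a double to a triple bond. What stays is the amide `C[C:2](N)=[O:8]`, in which C2-O8 rises to a double bond.

The forecaster reasoned that the nitrogen and O8 would both push electron density toward C2 as the methyl group departs. It reasoned that this push should ease the cost of parting the carbon-carbon bond. Against that, the forecaster judged carbon to be a poor acceptor for a hydrogen when set beside oxygen. It thought of methyl as a poor leaving group with nothing to steady it. The forecaster argued that loss of carbon monoxide coupled to carbon-carbon cleavage would be expensive, so that the barrier should sit above that of ordinary ester pyrolysis. On geometry, the forecaster expected C2-C4 to be stretched beyond a normal carbon-carbon bond at the top of the climb, and it expected the new bond to hydrogen to be still long there. It pictured bond breaking and bond making as roughly balanced, so that the transition state would be central.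

Now to the optimised structures, starting with the methyl group that has to go. The reactant has C2-C4 measuring 1.54 Å at the reactant end of the path, and the saddle point has C2-C4 measuring 2.35 Å at the transition state. For this distance, the forecast of 2.15 Å for C2-C4 was 0.20 Å too short. The hydrogen comes next. It starts from C6-H6 measuring 1.12 Å at the reactant end of the path. At the saddle point the calculation finds C6-H6 measuring 1.32 Å at the transition state and C4-H6 measuring 1.45 Å. The forecast of 1.45 Å for C4-H6 was exactly right, which counts as a hit. The ester linkage to the departing carbon monoxide goes from C6-O8 measuring 1.34 Å at the reactant end of the path to C6-O8 measuring 1.58 Å at the transition state. The vibration that carries the molecule over the top has a single imaginary frequency of 1324i cm-1; of the stretching of the four forming and breaking bonds in the imaginary mode, C4-H6 makes up 55%, and of the stretching of the four forming and breaking bonds in the imaginary mode, C6-H6 makes up 42%.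

How far has each bond come at that point? A word on the bookkeeping: the charges are IAO charges and the bond orders are of Wiberg's kind, in the IAO basis, at B3LYP-D3(BJ)/def2-SVP. For the methyl carbon, C2-C4 has made 66% of its change in bond order at the transition state, and C4-H6 has made 39% of its change in bond order. On the formyl side, C6-H6 has made 40% of its change in bond order, and C6-O8 has made 37% of its change in bond order. Over the whole set, the four forming and breaking bonds have made 46% of their change in bond order on average. As to where the saddle point lies on the path, the blind forecast that the transition state would be central holds: the saddle point is central. The methyl carbon goes from a charge of -0.41 e on C4 at the reactant end of the path to a charge of -0.63 e on C4 at the transition state.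

What is left is the height of the climb. For the energies, what follows is electronic energy at ωB97M-V/def2-TZVP on geometries from B3LYP-D3(BJ)/def2-SVP in the gas phase wherever nothing else is named, with each barrier counted from the minimum at the reactant end of the path. The products end of the path gives a reaction energy in electronic energy between the minima at the two ends of the path at ωB97M-V/def2-TZVP//B3LYP-D3(BJ)/def2-SVP in the gas phase that comes to -4.8 kcal/mol. A check with another functional returns a barrier in electronic energy above the minimum at the reactant end of the path at M06-2X/def2-TZVP//B3LYP-D3(BJ)/def2-SVP in the gas phase that comes to 74.1 kcal/mol. The reference value is a barrier in electronic energy above the minimum at the reactant end of the path at ωB97M-V/def2-TZVP//B3LYP-D3(BJ)/def2-SVP in the gas phase that comes to 73.2 kcal/mol. Against this number, the blind forecast of 62.0 kcal/mol for the barrier in electronic energy above the minimum at the reactant end of the path at ωB97M-V/def2-TZVP//B3LYP-D3(BJ)/def2-SVP in the gas phase was 11.2 kcal/mol too low.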